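The ring of atoms in which the bonds change in `C[Si](C)(C)[N:1]=[N+:9]=[N-:5].CCOC[C:6]#[CH:2]>>CCOC[c:6]1[n:1]([Si](C)(C)C)[n:9][n:5][cH:2]1` has five members at the saddle point: N1, N9, N5, C2 and C6. As drawn, from left to right, this step is a 1,3-dipolar cycloaddition of an azide to an alkyne.

Read from the structures, the azide `C[Si](C)(C)[N:1]=[N+:9]=[N-:5]` carries a trimethylsilyl group on N1 and ends in N5, with N9 between them. The alkyne `[CH:2]#[C:6]COCC` has its ethoxymethyl group on C6, and C2 is the terminal carbon with its hydrogen. Two bonds form, N1-C6 and N5-C2. In the product `CCOC[c:6]1[cH:2][n:5][n:9][n:1]1[Si](C)(C)C` the silyl-bearing N1 stands next to the ethoxymethyl-bearing C6, and C2 keeps its hydrogen.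

The saddle point and the minima on both sides were optimised at B3LYP-D3(BJ)/def2-SVP. Two further levels, B3LYP/6-31G(d) and ωB97M-V/def2-TZVP, enter as single points on those geometries. What does going to each of these two levels do to the barrier of this step? How high is the barrier at each of the three levels? And what reaction energy does each level give for the two sides of the drawing?

What follows is electronic energy at B3LYP-D3(BJ)/def2-SVP in the gas phase, with each barrier counted from the separated molecules, wherever nothing else is named. The shifts come ahead of the barriers themselves. Beginning with the first of the single points, from B3LYP-D3(BJ)/def2-SVP to B3LYP/6-31G(d)//B3LYP-D3(BJ)/def2-SVP the barrier, counted from the separated molecules, rises by 9.8 kcal/mol; both barriers are in electronic energy in the gas phase. For the second single point, from B3LYP-D3(BJ)/def2-SVP to ωB97M-V/def2-TZVP//B3LYP-D3(BJ)/def2-SVP the barrier, counted from the separated molecules, rises by 7.6 kcal/mol; both barriers are in electronic energy in the gas phase.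

Now the barriers, in the same order, with the level of the optimisation at the head. There the calculation has a barrier of 12.7 kcal/mol in electronic energy above the separated molecules at B3LYP-D3(BJ)/def2-SVP in the gas phase. The first single point gives a barrier of 22.5 kcal/mol in electronic energy above the separated molecules at B3LYP/6-31G(d)//B3LYP-D3(BJ)/def2-SVP in the gas phase. The second single point brings a barrier of 20.3 kcal/mol in electronic energy above the separated molecules at ωB97M-V/def2-TZVP//B3LYP-D3(BJ)/def2-SVP in the gas phase.

The two sides of the reaction remain: the separate azide and alkyne on the left, the product on the right. For these minima the level of the optimisation yields a -71.7 kcal/mol reaction energy in electronic energy between the separate, relaxed molecules of the two sides at B3LYP-D3(BJ)/def2-SVP in the gas phase. The first single point gives a -63.7 kcal/mol reaction energy in electronic energy between the separate, relaxed molecules of the two sides at B3LYP/6-31G(d)//B3LYP-D3(BJ)/def2-SVP in the gas phase. The second single point brings a -70.2 kcal/mol reaction energy in electronic energy between the separate, relaxed molecules of the two sides at ωB97M-V/def2-TZVP//B3LYP-D3(BJ)/def2-SVP in the gas phase.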